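`CS[C:6](=[S:5])[O:9][CH2:1]/[CH:4]=[CH:2]/Br`

Can you walk me through what happens to the bonds in this step?

Gladly, and we will take it slowly. Begin with the bond to be made, S5-C2, and the bond to be broken, O9-C1, in the reaction as drawn: `CS[C:6](=[S:5])[O:9][CH2:1]/[CH:4]=[CH:2]/Br>>CS[C:6]([S:5][C@@H:2](Br)[CH:4]=[CH2:1])=[O:9]`. Read the left side atom by atom. C6 is doubly bonded to S5 and singly bonded to O9 and to another sulfur that carries a methyl group. O9 holds a three-carbon chain at C1, a methylene carbon. C1 is joined to C4, and C4 is doubly bonded to C2, which carries the bromine. Now the right side. S5 is bonded to C2, and C2 carries the bromine and C4. C4 is doubly bonded to C1, now a methylene end. C6 is doubly bonded to O9. The drawing also shows this: C6-O9 rises to a double bond, S5-C6 drops to a single bond, C1-C4 rises to a double bond and C4-C2 drops to a single bond.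

As drawn, from left to right, this step is a [3,3] rearrangement of an O-allylic thiono compound to the S-allylic thiolo compound, drawn as one step.

Two conventions will serve us along the path. By bond order is meant the Wiberg bond order in the IAO basis, by charge the IAO charge. What follows is electronic energy at B3LYP-D3(BJ)/def2-SVP in the gas phase, with each barrier counted from the minimum at the reactant end of the path, wherever nothing else is named.

The bonds to look at are S5-C2 and O9-C1. 2% into the stretch of the path in which the bonds change, the electronic energy at B3LYP-D3(BJ)/def2-SVP in the gas phase stands at 15.3 kcal/mol above the minimum at the reactant end of the path; S5-C2 is 2.80 Å long (bond order 0.05), O9-C1 is 1.53 Å long (0.82).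

Where does the transition state lie? The transition state is reached at 39% of the stretch of the path in which the bonds change. There S5, C6, O9, C1, C4 and C2 form a ring of six atoms, a boat. How high is that point? The climb comes out as a barrier of 27.2 kcal/mol above the minimum at the reactant end of the path, in electronic energy at B3LYP-D3(BJ)/def2-SVP in the gas phase. Beside it stands a barrier of 33.3 kcal/mol above the minimum at the reactant end of the path, in electronic energy at ωB97M-V/def2-TZVP//B3LYP-D3(BJ)/def2-SVP in the gas phase.

How far have the two bonds gone by the transition state, taken on bond order? The two forming and breaking bonds have made 47% of their change in bond order at the transition state, on average: by that measure (under 40% early, over 60% late) it is central; where it lies on the way, in per cent of the stretch, is another measure. Which of S5-C2 and O9-C1 has come further at that point? At the transition state, S5-C2 is less advanced than O9-C1.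

The path runs in one stage. And do these two bonds change together, or one after the other? Along the path O9-C1 changes before S5-C2. At what point has each of them made half of its change? O9-C1 has made half of its change by 32% of the stretch of the path in which the bonds change, and S5-C2 has made half of its change by 53% of that stretch.

Look again at S5-C2 and O9-C1. 97% into the stretch of the path in which the bonds change, the electronic energy at B3LYP-D3(BJ)/def2-SVP in the gas phase stands at 11.3 kcal/mol above the minimum at the reactant end of the path; S5-C2 is 2.02 Å long (bond order 0.87), O9-C1 is 2.50 Å long (0.03). From the point at 97% of that stretch the energy has 19.3 kcal/mol yet to fall to the minimum at the product end of the path. The calculation gives a reaction energy that comes to -8.0 kcal/mol between the minima at the two ends of the path, in electronic energy at B3LYP-D3(BJ)/def2-SVP in the gas phase.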